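`ClC(Cl)(Cl)[C:6](=[NH:9])[O:2][CH2:8]/[CH:1]=[CH:7]/c1ccccc1`

A trichloromethyl group sits on C6 and a phenyl group on C7 in the reaction as drawn: `ClC(Cl)(Cl)[C:6](=[NH:9])[O:2][CH2:8]/[CH:1]=[CH:7]/c1ccccc1>>ClC(Cl)(Cl)[C:6]([NH:9][C@H:7](c1ccccc1)[CH:1]=[CH2:8])=[O:2]`. The step drawn here, read from left to right, is a [3,3]-sigmatropic rearrangement of an allylic imidate to an amide (the Overman type).

In the reactant, C6 carries the trichloromethyl group, a double bond to N9 and a single bond to O2. N9 bears one hydrogen and is otherwise bonded to C6 alone. O2 links C6 to C8, a methylene carbon with two hydrogens. C8 is bonded to C1, and C1, which bears one hydrogen, is joined by a double bond to C7. C7 bears one hydrogen and the phenyl group, and this double bond is drawn trans. The molecule carries no formal charge on any atom. N9 and C7 stand at the two ends of the chain N9, C6, O2, C8, C1, C7, and no bond joins them in the reactant.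

The drawn change runs along that chain. N9-C7 forms, and O2-C8 breaks. C6-O2 rises to a double bond, and N9-C6 drops to a single bond. C8-C1 rises to a double bond, and C1-C7 drops to a single bond. At the saddle point these six reacting atoms form a ring, and its shape is a chair. The trichloromethyl group stays on C6 and the phenyl group stays on C7.

The product is `[CH2:8]=[CH:1][C@H:7]([NH:9][C:6](=[O:2])C(Cl)(Cl)Cl)c1ccccc1`. Its new features are the carbonyl group at C6, the link from the amide nitrogen N9 to C7, and a terminal alkene at C1 and C8. C7 is a stereocentre, drawn with one defined configuration, and it bears hydrogen, N9, the phenyl group and C1.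

Both barriers are electronic energies in the gas phase, counted from the reactant at its lowest located minimum, on geometries from B3LYP-D3(BJ)/def2-SVP. From B3LYP-D3(BJ)/def2-SVP to ωB97M-V/def2-TZVP this step's barrier goes from 29.0 kcal/mol to 34.6 kcal/mol: by +5.6 kcal/mol. Its class, 85 steps computed alike, has a median of +5.4 kcal/mol for that change, with eight of ten from +4.3 kcal/mol to +6.4 kcal/mol: this step lies inside that span. A next step of this class computed alike: its barrier at B3LYP-D3(BJ)/def2-SVP plus the class's median, give or take 1.1 kcal/mol, is what to expect at ωB97M-V/def2-TZVP: it held in eight of ten or more of these steps. Tried on this step: 34.4 kcal/mol expected, 34.6 kcal/mol found at ωB97M-V/def2-TZVP: off by 0.2 kcal/mol, inside the allowance.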